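`[H]/N=[C:8]1\[C-:1](O)[C@@H:5](C)[NH2+:6]1`

The bonds to be broken and built up in this step are N6-C5 and C1-C5, in the reaction `[H]/N=[C:8]1\[C-:1](O)[C@@H:5](C)[NH2+:6]1>>[H]/N=[C:8](\[C:1](O)=[CH:5]\C)[NH2:6]`. Sorted by what happens to the bonds, this step stands with steps that start from one molecule, from a public data set, recomputed at one level, in which likewise a carbon-nitrogen bond breaks and a carbon-carbon single bond becomes a double bond. The sorting looks at the changing bonds and at which of them share an atom, at nothing beyond in the molecule; the members hold up to 10 non-hydrogen atoms. As a bench chemist I start with the drawing of the starting molecule, a four-membered ring made up of C8, C1, C5 and N6. It is neutral overall but carries two formal charges. C1 is a carbanion centre with a formal minus charge, and it also bears a hydroxyl group. N6 is the ring nitrogen, with two hydrogens and a formal plus charge. C5 is a stereocentre, bearing one hydrogen and a methyl group. C8 bears an imine group outside the ring, a carbon-nitrogen double bond to a nitrogen with one hydrogen. In the step, N6-C5 breaks and the ring opens. C1-C5 rises to a double bond. What is new in the product is that double bond, in an open chain: C1 bears the hydroxyl group, and C5 bears its hydrogen and the methyl group. N6 now hangs on C8 alone, as an uncharged amino group beside the imine group, and the two formal charges are gone. In this class one molecule passes through the saddle point; its barriers here are measured from the minimum at the reactant end of the path, at B3LYP-D3(BJ)/def2-SVP, gas phase, on that level's own geometries and harmonic frequencies. The energy that vibrations keep at absolute zero, the zero-point energy, differs between starting point and saddle point: that difference is added to the electronic barrier. -1.2 kcal/mol: that is the correction of this step, whose barrier is 12.0 kcal/mol in electronic energy and 10.8 kcal/mol with zero-point energy. Among 74 steps of this class the correction runs from -1.4 kcal/mol to -0.7 kcal/mol in four cases of five, with -1.1 kcal/mol as its median; the step told here lies inside that range. On a further step of the class take 1.1 kcal/mol off the electronic barrier and keep a margin of 0.4 kcal/mol: that held in at least four of five counted steps. Applied here the rule yields 10.9 kcal/mol, the calculation 10.8 kcal/mol; that leaves 0.1 kcal/mol, which is inside the margin.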